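The forecaster had the drawn structures, the bonds that change, the level and the medium, and it had no number of the calculation. The step as drawn is `CCC[CH2:9][OH:1].COC[C:5](C(F)F)=[O:7]>>CCC[CH:9]=[O:1].COC[C@H:5](C(F)F)[OH:7]`. The step drawn here, read from left to right, is an uncatalysed transfer of two hydrogens from an alcohol to a carbonyl group. Partner A is `CCC[CH2:9][OH:1]`, which bears O1, H1, H9 and C9, and partner B is `COC[C:5](=[O:7])C(F)F`, which bears C5 and O7. Partner A carries its hydroxyl group, O1 and H1, on C9, and C9 also bears H9. Partner B holds the carbonyl group of C5 and O7, and C5 carries a difluoromethyl group and a methoxymethyl group. The bonds H9-C5 and H1-O7 form, while H9-C9 and O1-H1 break. C9-O1 rises to a double bond, and C5-O7 drops to a single bond.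

The forecaster reasoned that H1 and H9 should cross in one concerted event. The forecaster thought that the difluoromethyl group would make C5 a much better hydride acceptor than an ordinary ketone carbon. It expected the methoxymethyl group to add a further mild pull on the electrons. The forecaster reasoned that this activation should lower the barrier. The forecaster argued that a gas-phase transfer with no metal or acid to polarise the carbonyl group should still pay for partial charge separation in the cyclic array. The hydride transfer was thought to carry the main electronic reorganisation. The forecaster concluded that this and a mildly exothermic exchange would put the transition state near the middle of the coordinate. The forecaster expected the transfer of H1 between the two oxygens to be close to symmetric. H1 should stand near the middle between O1 and O7, and the forming bond H1-O7 should be a little longer than the breaking bond O1-H1.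

The geometry along the path comes next, starting from the hydroxyl group of partner A. At the reactant end of the path the calculation has O1-H1 measuring 0.97 Å at the reactant end of the path. The optimised transition state has O1-H1 measuring 1.14 Å at the transition state. The forecast of 1.17 Å for O1-H1 came out 0.03 Å too long, which counts as a hit. On the carbonyl oxygen, the product alcohol ends with H1-O7 measuring 0.98 Å at the product end of the path. The transition state shows H1-O7 measuring 1.25 Å at the transition state. The forecast of 1.22 Å for H1-O7 came out 0.03 Å too short, which counts as a hit.

The other hydrogen travels between the two carbons. Its starting point has H9-C9 measuring 1.11 Å at the reactant end of the path, and the transition state has H9-C9 measuring 1.35 Å at the transition state. On the receiving carbon, the same structure has H9-C5 measuring 1.32 Å. The finished product alcohol has H9-C5 measuring 1.11 Å at the product end of the path.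

Lengths give one view of the bonds, and electron sharing gives another. By bond order is meant the Wiberg bond order in the IAO basis, by charge the IAO charge, at B3LYP-D3(BJ)/def2-SVP. The bond order of H1-O7 at the transition state, 0.38, is smaller than that of H9-C5, 0.47, and the bond order of H9-C9 at the transition state, 0.45, and that of O1-H1, 0.49, are about the same. The two carbon-oxygen bonds at the same point carry a C9-O1 bond order of 1.28 at the transition state and a C5-O7 bond order of 1.30.

How far has each hydrogen come? H9-C5 has covered 52% of the way to its product bond order, and H9-C9 has covered 52% of the way to its product bond order. H9-C9 and H9-C5 are about equally far along at the transition state. H1-O7 has covered 46% of the way to its product bond order at the transition state, and O1-H1 has covered 45% of the way to its product bond order. At the transition state, H1-O7 and O1-H1 are about equally far along. On average the four forming and breaking bonds stand at 49% of their change in bond order at the transition state, with a synchronicity of 0.95 at the transition state. The blind forecast that the transition state would be central holds: this is a central transition state. The path has a single stage.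

The energies remain. Unless something else is named, an energy here is an electronic energy at ωB97M-V/def2-TZVP on geometries from B3LYP-D3(BJ)/def2-SVP in the gas phase and a barrier is counted from the separated molecules. The frontier orbitals of partner A are the HOMO of partner A at -7.3 eV at B3LYP-D3(BJ)/def2-SVP and the LUMO of partner A at 1.3 eV at B3LYP-D3(BJ)/def2-SVP. Partner B has the HOMO of partner B at -7.1 eV at B3LYP-D3(BJ)/def2-SVP and the LUMO of partner B at -1.6 eV at B3LYP-D3(BJ)/def2-SVP. The gap from the HOMO of partner B to the LUMO of partner A at B3LYP-D3(BJ)/def2-SVP, 8.3 eV, is larger than the gap from the HOMO of partner A to the LUMO of partner B at B3LYP-D3(BJ)/def2-SVP, 5.7 eV. Across the whole step the calculation gives a -7.6 kcal/mol reaction energy at ωB97M-V/def2-TZVP//B3LYP-D3(BJ)/def2-SVP in the gas phase, in electronic energy, between the separate, relaxed molecules of the two sides.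

What does it cost to bring the partners into their transition-state shapes? The electronic distortion energy of partner A at B3LYP-D3(BJ)/def2-SVP in the gas phase, 41.4 kcal/mol, is larger than that of partner B, 17.9 kcal/mol. The 41.4 kcal/mol of electronic energy to distort partner A, the 17.9 kcal/mol of electronic energy to distort partner B and the electronic interaction energy of -44.5 kcal/mol between them add up to the barrier of 14.8 kcal/mol in electronic energy above the separated molecules at B3LYP-D3(BJ)/def2-SVP in the gas phase. The step as a whole then faces a barrier of 24.7 kcal/mol at ωB97M-V/def2-TZVP//B3LYP-D3(BJ)/def2-SVP in the gas phase, in electronic energy, above the separated molecules. The blind forecast of 33.0 kcal/mol for the barrier in electronic energy above the separated molecules at ωB97M-V/def2-TZVP//B3LYP-D3(BJ)/def2-SVP in the gas phase came out 8.3 kcal/mol too high.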